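`C[C:8]#[N+:1][N-:4]/[C:2](C)=[N:7]/c1cccc(Cl)c1`

Does C8-N7 have to be made, and does any bond have to be broken? You can read both answers off the step as drawn: `C[C:8]#[N+:1][N-:4]/[C:2](C)=[N:7]/c1cccc(Cl)c1>>C[c:8]1[n:1][n:4][c:2](C)[n:7]1-c1cccc(Cl)c1`. The step drawn here, read from left to right, is a ring closure of an N-imidoyl nitrile imine to a 4H-1,2,4-triazole.

What do you see in the reactant? It is an open chain running C8, N1, N4, C2, N7. C8 bears a methyl group and is joined to N1 by a triple bond. N1 carries the formal positive charge, and N4, bonded to it, carries the formal negative charge. N4 is singly bonded to C2, which bears the second methyl group and is doubly bonded to N7. N7 bears a chlorophenyl group, with the chlorine meta to the nitrogen.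

What has to happen to the two ends of the chain? C8-N7 forms and no bond breaks, and that new bond closes a five-membered ring of C8, N1, N4, C2 and N7. Write the ring with alternating bonds, and you see C8-N1 drop to a double bond, N4-C2 rise to a double bond and C2-N7 drop to a single bond. The formal charges are gone. N7 now bears three bonds, to C8, to C2 and to the chlorophenyl group.

Geometries from B3LYP-D3(BJ)/def2-SVP; on them electronic energies in the gas phase, barriers from the reactant at its lowest located minimum. Between B3LYP-D3(BJ)/def2-SVP and ωB97M-V/def2-TZVP this step's barrier moves by -1.1 kcal/mol: from 5.3 kcal/mol to 4.2 kcal/mol. The moves of 65 steps computed alike in its class have the median -1.1 kcal/mol; eight of ten moves range from -1.8 kcal/mol to -0.8 kcal/mol: this step lies inside that span. The class's median added to the barrier at B3LYP-D3(BJ)/def2-SVP estimates the barrier at ωB97M-V/def2-TZVP for a next step computed alike, 0.7 kcal/mol being the allowance: eight of ten or more of the steps counted came within the allowance. This step's own barriers, 5.3 kcal/mol at B3LYP-D3(BJ)/def2-SVP and 4.2 kcal/mol at ωB97M-V/def2-TZVP, differ by 1.1 kcal/mol; after the median is added the sum, 4.2 kcal/mol, stands 0.0 kcal/mol away, within the allowance. This step is one of the 65 steps counted.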